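In the bicyclic reactant `C[C@@:3]12[C@H](C=O)[C@@H](C(F)(F)F)[C@@H:9]([CH:1]=[N:4]1)[N:8]=[N:7]2`, bridgehead C3 bears a methyl group and is bonded to a ring carbon that bears an aldehyde group, while bridgehead C9 bears one hydrogen and is bonded to a ring carbon that bears a trifluoromethyl group. The step as drawn is `C[C@@:3]12[C@H](C=O)[C@@H](C(F)(F)F)[C@@H:9]([CH:1]=[N:4]1)[N:8]=[N:7]2>>C[C:3]1=[N:4][CH:1]=[CH:9][C@H](C(F)(F)F)[C@H]1C=O.[N:8]#[N:7]`. As drawn, from left to right, this step is a retro-Diels-Alder loss of dinitrogen from the bicyclic adduct of an azine and an alkene. Three bridges of two atoms each link C3 and C9. One bridge is the pair N7 and N8, joined by a double bond, with N7 on C3 and N8 on C9. A second is the pair N4 and C1, also joined by a double bond, with N4 on C3 and C1 on C9; C1 bears one hydrogen. The third is the saturated pair of carbons that carry the aldehyde and trifluoromethyl groups. Any two bridges make up a six-membered ring with C3 and C9. Two bonds break, C3-N7 and N8-C9, and these are the two bonds that tie the nitrogen bridge to the rest of the skeleton. N7-N8 rises to a triple bond in the released dinitrogen, `N#N`. In the remaining molecule, `C[C:3]1=[N:4][CH:1]=[CH:9][C@H](C(F)(F)F)[C@H]1C=O`, one six-membered ring is left: C3-N4 rises to a double bond, C9-C1 rises to a double bond and C1-N4 drops to a single bond. C3 now carries its methyl group on a carbon-nitrogen double bond, and C9 and C1 each carry one hydrogen on a carbon-carbon double bond. Gas phase, electronic energies, barriers from the reactant at its lowest located minimum; the geometries come from B3LYP-D3(BJ)/def2-SVP. This step's barrier reads 6.6 kcal/mol at B3LYP-D3(BJ)/def2-SVP and 9.9 kcal/mol at ωB97M-V/def2-TZVP, a move by +3.3 kcal/mol. That move has a median of +3.3 kcal/mol in its class (376 steps computed alike) and runs from +2.8 kcal/mol to +3.8 kcal/mol in eight of ten: this step lies inside that span. For a next step of this class computed alike, add the class's median to its barrier at B3LYP-D3(BJ)/def2-SVP and allow 0.5 kcal/mol either way for the barrier at ωB97M-V/def2-TZVP: eight of ten or more of the counted steps lay inside. This step's own barriers, 6.6 kcal/mol at B3LYP-D3(BJ)/def2-SVP and 9.9 kcal/mol at ωB97M-V/def2-TZVP, differ by 3.3 kcal/mol; the class's median added gives a sum of 9.9 kcal/mol, 0.0 kcal/mol away: within the allowance. This step is one of the 376 steps counted.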